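`C/[N+:5]([O-:2])=[CH:9]/C1CC1.FC(F)[C:3]#[CH:7]>>C[N:5]1[O:2][CH:7]=[C:3](C(F)F)[C@@H:9]1C1CC1`

`C=C/[CH:9]=[N+:5](/C)[O-:2].FC(F)[C:3]#[CH:7]>>C=C[C@H:9]1[N:5](C)[O:2][CH:7]=[C:3]1C(F)F`

Each of the two reactions drawn here, read from left to right, is a 1,3-dipolar cycloaddition of a nitrone to an alkyne.

Common to the cyclopropyl member and the vinyl member are the alkyne partner, the nitrone core and the drawn bond changes. The alkyne is a terminal one: C7 carries a hydrogen, C3 carries a difluoromethyl group, and a triple bond joins the two. In the nitrone, N5 has a formal positive charge and bears a methyl group and O2, which has a formal negative charge. N5 is double-bonded to C9, which carries one hydrogen. Two bonds form in each reaction: C9-C3 and O2-C7. C9-N5 drops to a single bond, and C3-C7 is drawn as a double bond in the product. The one group that is changed stands on C9, an atom that gains a bond. In the cyclopropyl member it is a three-membered carbon ring, attached through one of its carbons; in the vinyl member it is a two-carbon unit with its own carbon-carbon double bond. That ring and that double bond stand intact in the products. Each product is a neutral five-membered ring running N5, O2, C7, C3, C9, with the methyl group on N5, the difluoromethyl group on C3 and the changed group on C9.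

A barrier means, for both members, the height above the separated molecules; one set of geometries, from the gas phase, serves both media; which barrier is the lower is said only for gaps over 1.0 kcal/mol; all barriers here are electronic energies from one level, B3LYP-D3(BJ)/def2-SVP.

The cyclopropyl member's barrier stands at 2.8 kcal/mol and the vinyl member's at 5.7 kcal/mol in the gas phase: the cyclopropyl member has the lower one, by 2.9 kcal/mol.

In a conductor-like polarizable continuum model of toluene the calculation gives 5.3 kcal/mol for the cyclopropyl member and 7.9 kcal/mol for the vinyl member; the cyclopropyl member's is the lower by 2.6 kcal/mol.

The cyclopropyl member's barrier moves by +2.5 kcal/mol from the gas phase to the conductor-like model of toluene, the vinyl member's by +2.2 kcal/mol; the gap, the vinyl member's barrier less the cyclopropyl member's, goes from +2.9 kcal/mol to +2.6 kcal/mol: a move of 0.3 kcal/mol.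

Among 266 counted pairs that 274 reactions of the class form, the sizes of the moves have these medians: 2.2 kcal/mol for a barrier, 0.2 kcal/mol for a gap; for eight of ten gaps the move is 0.4 kcal/mol or less; where the gap is called in the gas phase, in 183 pairs, the order holds in the conductor-like model of toluene in 173, turns in none and is too close to call in 10; the count holds this pair too.

For a further pair of this class, take the gap in the gas phase as the estimate of the gap in the conductor-like model of toluene, usually to within 0.4 kcal/mol; the barriers themselves move at least twice as far: 2.2 kcal/mol in the median against 0.2 kcal/mol; how true the continuum model is lies outside these numbers.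

For this pair the gap's move is 0.3 kcal/mol: within the 0.4 kcal/mol of eight in ten; the cyclopropyl member has the lower barrier in the gas phase and in the conductor-like model of toluene alike: the order holds.

How often such an estimate holds was counted on some computed cases of the class; for further cases it may hold less often.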